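`C1CC1[C:3]1=[CH:7][CH:8]=[CH:5][CH2:6][S:1]1>>C1CC1[C:3](=[S:1])/[CH:7]=[CH:8]\[CH:5]=[CH2:6]`

`COC(=O)[C:3]1=[CH:7][CH:8]=[CH:5][CH2:6][S:1]1>>COC(=O)[C:3](/[CH:7]=[CH:8]\[CH:5]=[CH2:6])=[S:1]`

The two reactions shown share their class: either one, taken from left to right as drawn, is a six-electron ring opening of a 2H-thiopyran, in which the bond from sulfur to the saturated ring carbon breaks, to an open-chain thiocarbonyl compound with a cis middle double bond.

One group is swapped between the two reactions: the cyclopropyl member carries a cyclopropyl ring on C3, and the methoxycarbonyl member carries the ester group there, joined through its carbonyl carbon. The left-hand side of each reaction is a closed six-membered ring of one sulfur and five carbons. Going round it from sulfur, S1 is bonded to C3, C3 is double-bonded to C7, C7 is single-bonded to C8, C8 is double-bonded to C5, and C5 is single-bonded to the saturated C6, which is bonded to S1. The right-hand side is an open chain, with S1 as the thiocarbonyl sulfur at one end and C6 as the methylene end at the other.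

The S1-C6 bond breaks. S1-C3 rises to a double bond. C6-C5 rises to a double bond. C8-C7 rises to a double bond. C5-C8 drops to a single bond. C7-C3 drops to a single bond.

On the left the changed group sits on ring carbon C3, and on the right on the thiocarbonyl carbon C3, an atom whose bonds change on both sides of it. C3 has no part in the broken bond; S1 stands between it and C6.

Reaction energies are ranked with their signs, the more negative being the lower, and not ranked at 1.0 kcal/mol or less apart; structures are not part of the comparison: reactants and products are those of B3LYP-D3(BJ)/def2-SVP, and so are the harmonic frequencies; either member's reaction energy is a difference between the reactant and the product, each at its lowest located minimum: right-hand side less left-hand side; neither the level nor the medium changes: each number is a reaction energy at B3LYP-D3(BJ)/def2-SVP in the gas phase; in the free energies the temperature is 298.15 K and each molecule is an ideal gas at 1 atm.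

In electronic energy, 11.9 kcal/mol is computed as the reaction energy of the cyclopropyl member, 19.2 kcal/mol as that of the methoxycarbonyl member; the two differ by 7.3 kcal/mol, with the cyclopropyl member the lower.

Taken in free energy, the reaction energy is 9.4 kcal/mol in the cyclopropyl member's case and 16.5 kcal/mol in the methoxycarbonyl member's: a difference of 7.1 kcal/mol, and the cyclopropyl member lies lower.

The difference, the methoxycarbonyl member's reaction energy less the cyclopropyl member's, is itself a reaction energy: that of a formal exchange, the methoxycarbonyl member's reaction run forwards and the cyclopropyl member's run backwards.

As the kind of energy changes, the cyclopropyl member's reaction energy shifts by -2.5 kcal/mol, the methoxycarbonyl member's by -2.7 kcal/mol; with its sign, the difference is +7.3 kcal/mol before and +7.1 kcal/mol after the change, 0.2 kcal/mol apart.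

Within the class (222 counted pairs from 205 reactions), the median sizes are 2.8 kcal/mol for the shift of a reaction energy and 0.3 kcal/mol for the change of a difference; in eight pairs out of ten the change stays at 0.6 kcal/mol or less; a lower member is named in electronic energy in 181 pairs; in free energy that member stays lower in 171, gives way in none, and the call is too close in 10; that count includes this pair.

For one more pair from the class, take the difference as it stands in electronic energy and use that value in free energy: eight pairs out of ten stay within 0.6 kcal/mol; in 171 of the 181 ranked pairs the lower member stays the same; one reaction energy alone shifts by 2.8 kcal/mol in the median, at least double the 0.3 kcal/mol of a difference; the accuracy of the harmonic treatment is not what these counts test.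

The rule, applied to this pair, misses by 0.2 kcal/mol, within the 0.6 kcal/mol allowed; the ranking is the same both times: the cyclopropyl member lies lower in electronic energy and in free energy.

How often such an estimate holds was counted on some computed cases of the class; for further cases it may hold less often.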